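How much does the barrier care whether the sulfur of the cyanide partner carries an ethyl group or a methyl group?

That group on sulfur is the single change between the two reactions, so let us put them side by side. The ethyl member, as drawn, is `C1C[N+:3]([O-:4])=[CH:7]C1.CCS(=O)(=O)[C:6]#[N:5]>>CCS(=O)(=O)[C:6]1=[N:5][C@@H:7]2CCC[N:3]2[O:4]1`. The methyl member has a methyl group in that place: `C1C[N+:3]([O-:4])=[CH:7]C1.CS(=O)(=O)[C:6]#[N:5]>>CS(=O)(=O)[C:6]1=[N:5][C@@H:7]2CCC[N:3]2[O:4]1`.

Look at the two partners of the ethyl member. In `C1C[N+:3]([O-:4])=[CH:7]C1` a ring of five atoms holds N3, which bears O4 and is double-bonded to C7. In `CCS(=O)(=O)[C:6]#[N:5]` C6 is triple-bonded to N5 and single-bonded to sulfur. Reading across the arrow, C7-N5 forms and O4-C6 forms, so a new ring of five atoms closes through C7, N5, C6, O4 and N3. C7-N3 drops to a single bond, and N5-C6 goes from triple to double as drawn.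

Now place the change. The varied group is bonded to sulfur, and sulfur is bonded to C6. The group therefore touches no reacting atom, and sulfur stands between it and C6.

That leaves some open questions. Does a change at that distance reach the barrier? Does it reach O4-C6, the new bond at the carbon next to sulfur, and then C7-N5 at the other end? Does it reach the energy of the whole step?

Take the barrier to begin with. For the energies, the level is ωB97M-V/def2-TZVP//B3LYP-D3(BJ)/def2-SVP in the gas phase and the energies are given in electronic energy, unless something else is named; a barrier is counted from the separated molecules. From the methyl member to the ethyl member the barrier in electronic energy above the separated molecules at ωB97M-V/def2-TZVP//B3LYP-D3(BJ)/def2-SVP in the gas phase goes up by 1.4 kcal/mol, from 1.1 kcal/mol to 2.5 kcal/mol.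

Next, open up each transition state and compare them bond by bond. For this comparison, charges are IAO charges and bond orders are Wiberg bond orders in the IAO basis, at B3LYP-D3(BJ)/def2-SVP. How far has O4-C6 come in each member, how far has C7-N5 come, and what charge sits on each of the four atoms that carry these bonds? The two members are about the same in the share of its change in bond order that C7-N5 has made, the share of its change in bond order that O4-C6 has made, the charge on C7, the charge on O4, the charge on N5 and the charge on C6, all at the transition state.

Where does the step end for each member? The reaction energy in electronic energy between the separate, relaxed molecules of the two sides at ωB97M-V/def2-TZVP//B3LYP-D3(BJ)/def2-SVP in the gas phase for the methyl member, -35.0 kcal/mol, and that for the ethyl member, -34.6 kcal/mol, are about the same.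

One more pair of numbers is worth setting beside the barriers you have already seen, this time from the method that supplied the geometries. The ethyl member has a barrier of -2.2 kcal/mol in electronic energy above the separated molecules at B3LYP-D3(BJ)/def2-SVP in the gas phase for the ethyl member. The methyl member has a barrier of -3.2 kcal/mol in electronic energy above the separated molecules at B3LYP-D3(BJ)/def2-SVP in the gas phase for the methyl member.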